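Start with what the drawings show. In `CC[CH:3]=[C:5]=O` the carbon C3 carries an ethyl group and a hydrogen, and it is doubly bonded to C5, which in turn is doubly bonded to oxygen. In `CCO[CH:6]=[CH2:1]` the carbon C6 carries an ethoxy group, and its neighbour C1 is an unsubstituted methylene end. The product `CCO[C@H:6]1[C:5](=O)[C@H:3](CC)[CH2:1]1` is a four-membered ring holding a carbonyl group. To get there, C3-C1 forms and C5-C6 forms. C3-C5 drops to a single bond, and C6-C1 drops to a single bond as well. In the product the ethoxy-bearing carbon stands next to the carbonyl carbon on one side and the ethyl-bearing carbon stands next to it on the other.

What has to be known when a height is quoted? A barrier is a number at some level, counted from some zero. The convention is this: what follows is electronic energy at B3LYP-D3(BJ)/def2-SVP in the gas phase wherever nothing else is named, with each barrier counted from the separated molecules. The saddle point and the minima on both sides were optimised at B3LYP-D3(BJ)/def2-SVP; the two further levels are single points on those structures.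

How much of the barrier belongs to the choice of level? Which way does each of the other two levels shift it, and by how much? Taking the levels one after another, the sceptic asks for the differences and then for the heights. For the one, set against B3LYP-D3(BJ)/def2-SVP, M06-2X/6-311+G(d,p)//B3LYP-D3(BJ)/def2-SVP raises the barrier, counted from the separated molecules, by 3.7 kcal/mol, both in electronic energy in the gas phase. For the other, set against B3LYP-D3(BJ)/def2-SVP, PBE0-D3(BJ)/def2-SVP//B3LYP-D3(BJ)/def2-SVP lowers the barrier, counted from the separated molecules, by 3.3 kcal/mol, both in electronic energy in the gas phase.

With the shifts stated, what are the heights themselves? For the geometry's own level the calculation finds a barrier of 24.0 kcal/mol in electronic energy above the separated molecules at B3LYP-D3(BJ)/def2-SVP in the gas phase. The single point that comes next has a barrier of 27.7 kcal/mol in electronic energy above the separated molecules at M06-2X/6-311+G(d,p)//B3LYP-D3(BJ)/def2-SVP in the gas phase. The remaining single point yields a barrier of 20.6 kcal/mol in electronic energy above the separated molecules at PBE0-D3(BJ)/def2-SVP//B3LYP-D3(BJ)/def2-SVP in the gas phase.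

And what of the energy between the two sides of the equation, asked in the same order of levels? The optimised structures come with a reaction energy of -23.1 kcal/mol in electronic energy between the separate, relaxed molecules of the two sides at B3LYP-D3(BJ)/def2-SVP in the gas phase. Next stands a reaction energy of -21.5 kcal/mol in electronic energy between the separate, relaxed molecules of the two sides at M06-2X/6-311+G(d,p)//B3LYP-D3(BJ)/def2-SVP in the gas phase. The list closes with a reaction energy of -31.1 kcal/mol in electronic energy between the separate, relaxed molecules of the two sides at PBE0-D3(BJ)/def2-SVP//B3LYP-D3(BJ)/def2-SVP in the gas phase.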